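`[CH:4]#[N+:2][S-:1].C[C:9](C)=[CH:7]c1cccc(F)c1>>C[C:9]1(C)[CH:4]=[N:2][S:1][C@@H:7]1c1cccc(F)c1`

`[CH:4]#[N+:2][S-:1].C[C:9](C)=[CH:7]c1c(F)c(F)c(F)c(F)c1F>>C[C:9]1(C)[CH:4]=[N:2][S:1][C@@H:7]1c1c(F)c(F)c(F)c(F)c1F`

Taken from left to right as drawn, the one reaction is a 1,3-dipolar cycloaddition of a nitrile sulfide to an alkene and so is the other.

The single change between the two structures is the aryl group on C7. The 3-fluorophenyl member carries a phenyl ring with one fluorine atom, on the ring carbon two bonds from the carbon attached to C7; the pentafluorophenyl member carries a phenyl ring with a fluorine atom on each of the five remaining ring carbons. The left-hand side of each reaction holds two molecules. One is the nitrile sulfide, the same in both members: a chain of C4, N2 and S1, with a hydrogen on C4, a triple bond C4-N2, a formal positive charge on N2 and a formal negative charge on S1. The other is the alkene, with the double bond C9-C7: C9 bears two methyl groups, and C7 bears a hydrogen and the aryl group. The right-hand side of each reaction is one molecule containing a five-membered ring. In both members, C4-C9 and S1-C7 are new bonds, C9-C7 drops to a single bond, C4-N2 drops to a double bond, and the formal charges on N2 and S1 are gone. The aryl group sits directly on C7, an atom whose bonds change, on both sides of each reaction. The fluorine atoms stand further off, on the aryl ring.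

Both reaction energies are defined alike: the difference between the separate, relaxed molecules of the two sides, with the left-hand side subtracted; lower means further towards the negative; at 1.0 kcal/mol or less apart, two reaction energies are too close to call; structures are not part of the comparison: reactants and products are those of B3LYP-D3(BJ)/def2-SVP, and so are the harmonic frequencies; the level B3LYP-D3(BJ)/def2-SVP and the gas phase are common to the four reaction energies; free energy is meant at 298.15 K, with each molecule as an ideal gas at 1 atm; where two molecules become one, the free motion of two is traded for vibration in one, and the entropy so lost puts the reaction energy in free energy above the electronic one.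

In electronic energy the 3-fluorophenyl member shows a reaction energy of -43.2 kcal/mol, the pentafluorophenyl member one of -42.0 kcal/mol; the two differ by 1.2 kcal/mol, with the 3-fluorophenyl member the lower.

The 3-fluorophenyl member's reaction energy in free energy amounts to -26.2 kcal/mol, the pentafluorophenyl member's to -24.6 kcal/mol; the difference comes to 1.6 kcal/mol, and the lower value belongs to the 3-fluorophenyl member.

Subtracting the 3-fluorophenyl member's reaction energy from the pentafluorophenyl member's gives the energy of a formal exchange: the pentafluorophenyl member's reaction forwards, the 3-fluorophenyl member's backwards.

The shifts from electronic energy to free energy are +17.0 kcal/mol (the 3-fluorophenyl member) and +17.4 kcal/mol (the pentafluorophenyl member); that takes the difference from +1.2 kcal/mol to +1.6 kcal/mol: a change of 0.4 kcal/mol.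

Within the class (1,131 counted pairs from 621 reactions), by size, reaction energies shift by 17.4 kcal/mol in the median and differences change by 0.7 kcal/mol; eight in ten differences change by no more than 1.4 kcal/mol; of 879 pairs with a lower member in electronic energy, that member is still the lower in free energy in 802, the other one in none, and the call is too close in 77; that count includes this pair.

On a further pair from this class, take the difference as it stands in electronic energy and use that value in free energy: eight pairs out of ten stay within 1.4 kcal/mol; the lower member stays the lower in 802 of 879 pairs that can be ranked; the 0.7 kcal/mol of a difference compares with 17.4 kcal/mol for a reaction energy on its own: at least double; the 1.4 kcal/mol reflects how the differences scatter, not how accurate the harmonic treatment is.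

For this pair the rule is off by 0.4 kcal/mol, a miss within the 1.4 kcal/mol that covers eight pairs in ten; in electronic energy as in free energy, the lower reaction energy belongs to the 3-fluorophenyl member.

How often such an estimate holds was counted on some computed cases of the class; for further cases it may hold less often.

The electronic reaction energies are better taken from ωB97M-V/def2-TZVP, which on the same geometries gives -51.2 kcal/mol for the 3-fluorophenyl member and -49.0 kcal/mol for the pentafluorophenyl member.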